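`[H]/[N:8]=[CH:5]/C=C.C=[CH:7][CH2:4][NH2:6]`

The bonds to make are C7-C5 and H6-N8, the bonds to break C4-C7 and N6-H6, in the step `[H]/[N:8]=[CH:5]/C=C.C=[CH:7][CH2:4][NH2:6]>>[NH:6]=[CH2:4].C=C[CH:5]([NH2:8])[CH:7]=C`. What is called its class here: steps of two public data sets, computed anew, whose bonds form, break and change in order between the same elements and in the same pattern as this one's. Two neutral molecules go in. One is a conjugated imine. Its N8 is double-bonded to C5 and carries one hydrogen, and C5 carries one hydrogen and a vinyl group. That vinyl group has no label and stays intact through the step. The other molecule is allylamine, a primary amine. Its N6 carries H6 and one further hydrogen and is bonded to the methylene carbon C4. C4 is bonded in turn to C7, the inner carbon of a terminal vinyl group. C7 carries one hydrogen, and its double bond to the terminal methylene stands on both sides of the arrow. The amine partner is cut between C4 and C7: C4-C7 breaks, N6-H6 breaks, and C4-N6 rises to a double bond. That piece leaves as methanimine, with two hydrogens on C4 and one on N6. In the imine partner, C5-N8 drops to a single bond. At the saddle point the reacting atoms form a ring of six atoms, running C5, N8, H6, N6, C4, C7 and back to C5. New in the other product are C7-C5 and H6-N8: C5 is now a saturated carbon bearing one hydrogen, the amino nitrogen N8 and two vinyl groups, one of them built on C7, and N8 bears the former H6 beside its own hydrogen. Gas phase, electronic energies, barriers from the separated molecules; the geometries come from B3LYP-D3(BJ)/def2-SVP. This step's barrier is 65.0 kcal/mol at M06-2X/def2-TZVP and 67.1 kcal/mol at ωB97M-V/def2-TZVP: it moves by +2.1 kcal/mol. The class's own record, 88 steps computed alike: a median move of +1.9 kcal/mol, eight of ten from +0.4 kcal/mol to +2.6 kcal/mol: this step lies inside that span. In eight of ten or more of these steps the class's median, added to the barrier at M06-2X/def2-TZVP, gave the barrier at ωB97M-V/def2-TZVP to within 1.5 kcal/mol: on a next step of the class computed alike allow for that much. For this step too the sum came within the allowance: 66.9 kcal/mol, 0.2 kcal/mol from its barrier at ωB97M-V/def2-TZVP; taken as it is, the barrier at M06-2X/def2-TZVP misses that at ωB97M-V/def2-TZVP by 2.1 kcal/mol; this step is itself among the 88 steps counted.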